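`C[C@@:4]1([CH:8]=O)[CH:9]=[CH:7][CH:2]=[C:1]1c1ccccc1`

The bonds at issue are C8-C1 and C8-C4 in `C[C@@:4]1([CH:8]=O)[CH:9]=[CH:7][CH:2]=[C:1]1c1ccccc1>>C[C:4]1=[CH:9][CH:7]=[CH:2][C@:1]1(c1ccccc1)[CH:8]=O`. C8-C1 has to form and C8-C4 has to break. C8 is the carbon of the formyl group, and C4 and C1 are neighbours in a ring of five carbons. In the reactant C4 carries the methyl group and the formyl group, and C1 carries the phenyl group. In the product the formyl group stands on C1 beside the phenyl group, and C4 keeps the methyl group. The double bonds of the ring change places: C4-C9 rises to a double bond, C2-C7 rises to a double bond, C1-C2 drops to a single bond and C7-C9 drops to a single bond. The step drawn here, read from left to right, is a [1,5]-sigmatropic shift of an acyl group around a cyclopentadiene ring.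

The saddle point of this step and the minima on both sides were optimised at B3LYP-D3(BJ)/def2-SVP. Every other level in this discussion is a single point on those geometries. How high is the barrier at the level of the geometry? What does going to each other level do to that barrier? And what reaction energy does each level give for moving the formyl group from C4 to C1? Unless something else is named, barriers are counted from the reactant at its lowest located minimum and given in electronic energy, in the gas phase, at B3LYP-D3(BJ)/def2-SVP.

Two of the other levels keep the functional of the geometry and change only the basis set. For this one saddle point, in electronic energy in the gas phase, the change from B3LYP-D3(BJ)/def2-SVP to B3LYP-D3(BJ)/6-31G(d)//B3LYP-D3(BJ)/def2-SVP moves the barrier, counted from the reactant at its lowest located minimum, by 0.4 kcal/mol: the two values count as about the same. With the other basis set, in electronic energy in the gas phase, the change from B3LYP-D3(BJ)/def2-SVP to B3LYP-D3(BJ)/def2-TZVP//B3LYP-D3(BJ)/def2-SVP moves the barrier, counted from the reactant at its lowest located minimum, by 0.0 kcal/mol: the two values count as about the same. The next level keeps the basis set of the geometry and changes the functional. Here, in electronic energy in the gas phase, the change from B3LYP-D3(BJ)/def2-SVP to PBE0-D3(BJ)/def2-SVP//B3LYP-D3(BJ)/def2-SVP lowers the barrier, counted from the reactant at its lowest located minimum, by 2.0 kcal/mol. The remaining two levels share a further functional and differ from each other in basis set. On the first of these, in electronic energy in the gas phase, the change from B3LYP-D3(BJ)/def2-SVP to ωB97X-D/6-311+G(d,p)//B3LYP-D3(BJ)/def2-SVP moves the barrier, counted from the reactant at its lowest located minimum, by 0.8 kcal/mol: the two values count as about the same. On the second, which keeps the basis set of the geometry, in electronic energy in the gas phase, the change from B3LYP-D3(BJ)/def2-SVP to ωB97X-D/def2-SVP//B3LYP-D3(BJ)/def2-SVP moves the barrier, counted from the reactant at its lowest located minimum, by 0.9 kcal/mol: the two values count as about the same.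

Now the barriers themselves, in the order just taken, with the geometry's own level at the head. In the calculation, on the geometries optimised at B3LYP-D3(BJ)/def2-SVP, the saddle point's and those of the minima on both sides, the barrier in electronic energy above the reactant at its lowest located minimum in the gas phase comes to 17.1 kcal/mol at B3LYP-D3(BJ)/def2-SVP, 17.5 kcal/mol at B3LYP-D3(BJ)/6-31G(d), 17.1 kcal/mol at B3LYP-D3(BJ)/def2-TZVP, 15.1 kcal/mol at PBE0-D3(BJ)/def2-SVP, 17.9 kcal/mol at ωB97X-D/6-311+G(d,p) and 18.0 kcal/mol at ωB97X-D/def2-SVP.

The reaction energy is the remaining quantity, and it relates the two ends of the path, the formyl group on C4 and the formyl group on C1. Computed for this pair of minima, the step has a 5.0 kcal/mol reaction energy at B3LYP-D3(BJ)/def2-SVP in the gas phase, in electronic energy, between the reactant and the product, each at its lowest located minimum. The two changes of basis set come to a 5.4 kcal/mol reaction energy at B3LYP-D3(BJ)/6-31G(d)//B3LYP-D3(BJ)/def2-SVP in the gas phase, in electronic energy, between the reactant and the product, each at its lowest located minimum and a 5.1 kcal/mol reaction energy at B3LYP-D3(BJ)/def2-TZVP//B3LYP-D3(BJ)/def2-SVP in the gas phase, in electronic energy, between the reactant and the product, each at its lowest located minimum. The change of functional on the basis set of the geometry gives a 4.7 kcal/mol reaction energy at PBE0-D3(BJ)/def2-SVP//B3LYP-D3(BJ)/def2-SVP in the gas phase, in electronic energy, between the reactant and the product, each at its lowest located minimum. The remaining pair of levels yields a 4.3 kcal/mol reaction energy at ωB97X-D/6-311+G(d,p)//B3LYP-D3(BJ)/def2-SVP in the gas phase, in electronic energy, between the reactant and the product, each at its lowest located minimum and a 4.3 kcal/mol reaction energy at ωB97X-D/def2-SVP//B3LYP-D3(BJ)/def2-SVP in the gas phase, in electronic energy, between the reactant and the product, each at its lowest located minimum.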